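`F[C:1]([CH:2]=[CH2:8])=[CH2:5].O=C/[CH:3]=[CH:9]/C(F)(F)F`

Two new bonds have to be made here: C8-C9 forms and C5-C3 forms, and nothing as drawn has to break. The four-carbon partner is `F[C:1]([CH:2]=[CH2:8])=[CH2:5]`, with fluorine on C1, and its two methylene ends are C8 and C5. The other partner is `O=C/[CH:3]=[CH:9]/C(F)(F)F`, where C3 carries the aldehyde group and C9 carries the trifluoromethyl group. While the ends join up, C8-C2 drops to a single bond, C1-C5 drops to a single bond and C9-C3 drops to a single bond. In between, C2-C1 rises to a double bond. The outcome is the cyclohexene `O=C[C@@H:3]1[CH2:5][C:1](F)=[CH:2][CH2:8][C@H:9]1C(F)(F)F`, with fluorine still on C1.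

At the saddle point the reacting atoms form a ring of six atoms; its shape is exo, with the four-carbon partner s-cis. That saddle point, and the minima on both sides of it, were optimised at B3LYP-D3(BJ)/def2-SVP in the gas phase. The other levels are single points on those same structures.

As somebody who only wants to read a barrier off a paper, I have plain questions. How high is the climb from the two free partners to this saddle point? By how much does the answer differ when the energy is taken at another level? Before any energy, the convention: energies are given in electronic energy at B3LYP-D3(BJ)/def2-SVP in the gas phase, unless something else is named, and a barrier is counted from the separated molecules.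

The shifts come ahead of the barriers. With the dispersion-free variant, going from B3LYP-D3(BJ)/def2-SVP to B3LYP/def2-SVP//B3LYP-D3(BJ)/def2-SVP, in electronic energy in the gas phase, raises the barrier, counted from the separated molecules, by 10.0 kcal/mol. With the other level, going from B3LYP-D3(BJ)/def2-SVP to PBE0-D3(BJ)/def2-TZVP//B3LYP-D3(BJ)/def2-SVP, in electronic energy in the gas phase, raises the barrier, counted from the separated molecules, by 2.2 kcal/mol.

Now the barriers themselves: keeping the structures of the saddle point and of the minima on both sides as B3LYP-D3(BJ)/def2-SVP gave them, the barrier in electronic energy above the separated molecules in the gas phase is 8.2 kcal/mol at B3LYP-D3(BJ)/def2-SVP, 18.2 kcal/mol at B3LYP/def2-SVP and 10.3 kcal/mol at PBE0-D3(BJ)/def2-TZVP.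

What about the energy of the whole step, from the free partners to the cyclohexene? The geometry's own level yields a reaction energy of -49.3 kcal/mol in electronic energy between the separate, relaxed molecules of the two sides at B3LYP-D3(BJ)/def2-SVP in the gas phase. The second level in the row has a reaction energy of -40.0 kcal/mol in electronic energy between the separate, relaxed molecules of the two sides at B3LYP/def2-SVP//B3LYP-D3(BJ)/def2-SVP in the gas phase. The third one comes out with a reaction energy of -51.3 kcal/mol in electronic energy between the separate, relaxed molecules of the two sides at PBE0-D3(BJ)/def2-TZVP//B3LYP-D3(BJ)/def2-SVP in the gas phase.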